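In `COC(=O)C[N:5]=[N+:2]=[N-:6].c1cc([C:4]#[CH:9])ccn1>>COC(=O)C[n:5]1[n:2][n:6][c:4](-c2ccncc2)[cH:9]1`, the bonds that have to be made are N5-C9 and N6-C4.

The step drawn here, read from left to right, is a 1,3-dipolar cycloaddition of an azide to an alkyne.

Of bonds broken outright the drawing has none. The first reactant, `COC(=O)C[N:5]=[N+:2]=[N-:6]`, is a methyl ester with a methylene carbon between the ester carbonyl and an azide chain of three nitrogens. N5 is bonded to that methylene carbon. N2, the middle nitrogen of the chain, bears a formal positive charge, and N6, the end nitrogen, bears a formal negative charge and carries no substituent. N2-N6 is drawn as a double bond. The second reactant, `c1cc([C:4]#[CH:9])ccn1`, is a terminal alkyne on a pyridine ring. C4 is bonded to the ring carbon opposite the ring nitrogen, C9 carries the alkyne's hydrogen, and C9-C4 is drawn as a triple bond.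

The product, `COC(=O)C[n:5]1[n:2][n:6][c:4](-c2ccncc2)[cH:9]1`, is a triazole: a five-membered ring of three nitrogens and two carbons. Going round it, N5 is bonded to N2, N2 to N6, N6 to C4, C4 to C9, and C9 to N5. C9-C4 and N2-N6 are both ring bonds of the triazole as drawn. On this ring, the ester-bearing methylene carbon stands on N5, the pyridine ring on C4, and the one ring hydrogen on C9, the atom between them. The product is drawn with no formal charge on any atom.

Electronic energies in the gas phase are used throughout; both levels are run on one set of geometries, from B3LYP-D3(BJ)/def2-SVP; a reaction energy is the difference between the separate, relaxed molecules of the two sides. This step's reaction energy reads -70.8 kcal/mol at B3LYP/def2-SVP and -76.5 kcal/mol at B3LYP-D3(BJ)/def2-SVP; that is a shift of -5.7 kcal/mol. Among the 427 steps counted for this class, the median shift is -6.7 kcal/mol and eight of ten fall between -8.2 kcal/mol and -5.3 kcal/mol; this step is among those counted and lies inside that span. With a further step of this class in hand, take 6.7 kcal/mol off the value at B3LYP/def2-SVP, and the result estimates that step's reaction energy at B3LYP-D3(BJ)/def2-SVP, usually to within 1.5 kcal/mol, as far as that span reaches from the median; it is the shift's spread that the margin measures: how near either level comes to the true value is another matter. For this step the rule yields -70.8 kcal/mol less 6.7 kcal/mol, that is -77.5 kcal/mol, where B3LYP-D3(BJ)/def2-SVP gives -76.5 kcal/mol; the two values lie 1.0 kcal/mol apart, inside the margin.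

How often such an estimate holds was counted on some computed cases of the class; for further cases it may hold less often.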